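On seeing `[CH-:9]=[NH2+:2].CC(C[CH:3]=O)N(C)C>>CC(C[C:3](=O)[CH2:9][NH2:2])N(C)C`, the forecaster thought of a carbene-like fragment inserting into the aldehyde carbon-hydrogen bond. Partner A is `[CH-:9]=[NH2+:2]`, which bears N2 and C9, and partner B is `CC(C[CH:3]=O)N(C)C`, which bears H3 and C3. As drawn, two bonds form, C9-H3 and C9-C3, one breaks, C3-H3, and C9-N2 drops to a single bond. The aldehyde carbon C3 thereby becomes the carbonyl carbon of a ketone, and the dimethylamino group is untouched by the drawn change.

The forecaster reasoned that the nitrogen lone pair would push up the lone pair on C9 and make C9 strongly nucleophilic. It reasoned that C3 would act as the electrophile, polarised by its oxygen. It pictured C9 approaching C3 with its lone pair, and it thought that H3 should then become hydridic enough to slide across to C9. One would then expect H3 to stand roughly midway between the two carbons. The breaking C3-H3 bond should be clearly stretched yet still present, and the forming C9-H3 bond should still be long. The forecaster expected a saddle point near the middle of the path. It argued that a real bond being broken should keep the saddle point from coming early, and it argued that the strongly exothermic formation of a ketone and a new carbon-carbon bond should keep it from coming late. The forecaster judged the insertion a favourable process, but it reasoned that two costs should remain. The hydride would have to move to a carbon that was already electron rich, and the polar contact between the iminium hydrogens and the carbonyl oxygen in the starting complex would have to be partly given up.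

The calculation locates a saddle point with a single imaginary frequency of 1051i cm-1, and the path runs in one stage. Of the stretching of the three forming and breaking bonds in the imaginary mode, C3-H3 makes up 77%. Take the hydrogen in transit from the side it leaves. The path opens with C3-H3 at 1.12 Å at the reactant end of the path, and next comes C3-H3 at 1.48 Å at the transition state. The forecast of 1.32 Å for C3-H3 came out 0.16 Å too short. On the side where H3 arrives, the optimised structure has C9-H3 at 1.23 Å. The forecast of 1.42 Å for C9-H3 came out 0.19 Å too long. That bond then reaches C9-H3 at 1.11 Å at the product end of the path. The carbon-carbon link is the remaining distance to consider. There the computed structure has C9-C3 at 2.34 Å at the transition state, and then comes C9-C3 at 1.53 Å at the product end of the path.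

Distances are one view of the saddle point, and a second view needs its terms defined. By bond order is meant the Wiberg bond order in the IAO basis, by charge the IAO charge, at B3LYP-D3(BJ)/def2-SVP. The two forming bonds show a bond order of 0.61 for C9-H3 at the transition state and a bond order of 0.38 for C9-C3. The breaking bond has a bond order of 0.31 for C3-H3, while the carbon-nitrogen bond carries a bond order of 1.39 for C9-N2. In terms of progress, C9-H3 has made 66% of its change in bond order, C9-C3 has made 39% of its change in bond order and C3-H3 has made 66% of its change in bond order. The three forming and breaking bonds have made 57% of their change in bond order on average, and the step has a synchronicity of 0.84 at the transition state. For the position of the saddle point along the path, the blind forecast that the transition state would be central holds: the transition state is central.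

The energies come last. Unless something else is named, an energy here is an electronic energy at M06-2X/def2-TZVP on geometries from B3LYP-D3(BJ)/def2-SVP in the gas phase, and a barrier is counted from the complex of the two partners. Across the whole step the calculation gives a reaction energy of -58.0 kcal/mol in electronic energy between the minima at the two ends of the path at M06-2X/def2-TZVP//B3LYP-D3(BJ)/def2-SVP in the gas phase. The climb to the saddle point comes out as a 22.7 kcal/mol barrier in electronic energy above the complex of the two partners at M06-2X/def2-TZVP//B3LYP-D3(BJ)/def2-SVP in the gas phase. The blind forecast of 18.0 kcal/mol for the barrier in electronic energy above the complex of the two partners at M06-2X/def2-TZVP//B3LYP-D3(BJ)/def2-SVP in the gas phase came out 4.7 kcal/mol too low.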